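What the forecaster could see was the drawing; what it could not see was any number of the calculation, neither an energy nor a length. The drawing is this: `C1CC1[N+:8](=[CH2:5])[O-:9].C1C[CH:1]=[CH:2]O1>>C1C[C@@H:1]2[CH2:5][N:8](C3CC3)[O:9][C@@H:2]2O1`. As drawn, from left to right, this step is a 1,3-dipolar cycloaddition of a nitrone to an alkene. Partner A is `[CH2:5]=[N+:8]([O-:9])C1CC1`, which bears C5, N8 and O9, and partner B is `[CH:1]1=[CH:2]OCC1`, which bears C1 and C2.

What does the drawing itself settle? Partner A has a methylene end, C5, doubly bonded to N8. N8 carries the formal positive charge and the cyclopropyl group, and it is also bonded to O9, which carries the formal negative charge. In partner B, C1 and C2 are joined by a double bond inside a ring of five atoms, and C2 is the carbon bonded to the ring oxygen. Two bonds form, C5-C1 and O9-C2, and they close a new ring of five atoms on the old one. C5-N8 and C1-C2 each drop to a single bond.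

What can be argued from these structures alone? The forecaster reasoned that the ring oxygen would feed electron density into the double bond and make C1 the nucleophilic end. It reasoned that C5 would be the electrophilic end of the dipole and O9 the nucleophilic end. The forecaster expected the pairing of C5 with C1 to be the stronger interaction, so C5-C1 should be more advanced than O9-C2 at the transition state. It reasoned that C2 would build some cationic character. The forecaster guessed a length for each forming bond and pictured O9-C2 as the longer of the two. The open carbon end of the nitrone and the electron-rich alkene should both bring the barrier down from that of simple alkenes. The forecaster reasoned that trading two pi bonds for two sigma bonds should release a great deal of energy. It concluded that the saddle point should sit neither early nor late.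

Each of these claims now needs its number, and the geometry is the place to begin. What are the distances across the two forming contacts? The optimised structure has C5-C1 measuring 2.13 Å at the transition state, and the forecast of 2.15 Å for C5-C1 came out 0.02 Å too long, which counts as a hit. For the oxygen end of the new ring, the saddle point has O9-C2 measuring 2.21 Å. The forecast of 2.40 Å for O9-C2 came out 0.19 Å too long. Distances mean little without something to set them against, and the finished ring supplies it, with C5-C1 measuring 1.54 Å at the product end of the path and O9-C2 measuring 1.39 Å.

How high is the climb to that geometry? Before any height can be named, its terms have to be fixed. Unless the sentence names something else, read every energy as electronic energy at B3LYP-D3(BJ)/def2-TZVP on geometries from B3LYP-D3(BJ)/def2-SVP in the gas phase and every barrier as measured from the separated molecules. The path computed for this step runs through the endo saddle point. What does the climb consist of, at the level of the geometries? The 14.3 kcal/mol of electronic energy to distort partner A, the 8.9 kcal/mol of electronic energy to distort partner B and the electronic interaction energy of -15.9 kcal/mol between them add up to the barrier of 7.3 kcal/mol in electronic energy above the separated molecules at B3LYP-D3(BJ)/def2-SVP in the gas phase. Does one partner carry the bigger cost? The electronic distortion energy of partner A at B3LYP-D3(BJ)/def2-SVP in the gas phase, 14.3 kcal/mol, is larger than that of partner B, 8.9 kcal/mol. For the height itself, the calculation arrives at a barrier that comes to 12.8 kcal/mol above the separated molecules, in electronic energy at B3LYP-D3(BJ)/def2-TZVP//B3LYP-D3(BJ)/def2-SVP in the gas phase. The blind forecast of 12.0 kcal/mol for the barrier in electronic energy above the separated molecules at B3LYP-D3(BJ)/def2-TZVP//B3LYP-D3(BJ)/def2-SVP in the gas phase came out 0.8 kcal/mol too low, which counts as a hit.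

And what lies beyond the saddle point? The two sides of the drawn reaction differ by a reaction energy that comes to -30.0 kcal/mol between the separate, relaxed molecules of the two sides, in electronic energy at B3LYP-D3(BJ)/def2-TZVP//B3LYP-D3(BJ)/def2-SVP in the gas phase.

Which frontier orbitals of the two partners stand closer? The gap from the HOMO of partner B to the LUMO of partner A at B3LYP-D3(BJ)/def2-SVP, 5.0 eV, is smaller than the gap from the HOMO of partner A to the LUMO of partner B at B3LYP-D3(BJ)/def2-SVP, 6.9 eV. Does charge really pass between the partners, and how far have the bonds moved? Those questions need a definition of their terms. The bond orders are of Wiberg's kind, in the IAO basis and the charges are IAO charges, at B3LYP-D3(BJ)/def2-SVP. At the saddle point, partner B has given up 0.09 e of charge at the transition state, and partner A has taken up 0.09 e of charge at the transition state.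

What happens between the two ends of the path? Along the path the bonds change in one stage. The bonds that lose order stand at a C5-N8 bond order of 1.35 at the transition state, a C1-C2 bond order of 1.42 and an N8-O9 bond order of 1.19. The new bonds stand at a C5-C1 bond order of 0.43 and an O9-C2 bond order of 0.29. In terms of progress, C5-C1 has made 43% of its change in bond order, and O9-C2 has made 28% of its change in bond order. The two are linked by a synchronicity of 0.80 at the transition state. One question remains, where on the path this point lies. The two forming bonds have made 36% of their change in bond order on average at the transition state. The blind forecast that the transition state would be central does not hold: the saddle point is early. On the same geometries the more reliable ωB97M-V/def2-TZVP gives this step a barrier of 14.0 kcal/mol and a reaction energy of -40.8 kcal/mol.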